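`C[C@@:6]1(c2ccncc2)[CH:2]=[CH:9][O:7]1`

The bond to break is O7-C6. In the same step O7-C9 rises to a double bond, C2-C6 rises to a double bond, and C9-C2 drops to a single bond. Those four changes are the whole reaction, and no two atoms that were apart in the starting material end up bonded.

The starting material is `C[C@@:6]1(c2ccncc2)[CH:2]=[CH:9][O:7]1`. It is a small ring with a pyridine hanging from it. The ring has four members, three carbons and one oxygen, and holds one carbon-carbon double bond. Going round it, C6 is bonded to C2, C2 is double-bonded to C9, C9 is bonded to O7, and O7 is bonded to C6. C6 is the ring carbon that carries the substituents: a methyl group and a pyridine ring, the latter joined through the ring carbon opposite the pyridine nitrogen. With O7 and C2 that makes four different groups on C6, and the structure is drawn as one enantiomer. C2 and C9 each carry one hydrogen and nothing else outside the ring.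

The product is `C/[C:6](=[CH:2]/[CH:9]=[O:7])c1ccncc1`, an open-chain unsaturated aldehyde, and the ring is gone. C9 keeps its hydrogen and, with O7, is now the aldehyde group. C2 keeps its hydrogen and stands in the middle of the chain, bonded to the aldehyde carbon on one side and double-bonded to C6 on the other. C6 still carries the methyl group and the pyridine ring, and it is no longer a stereocentre. As drawn, the pyridine ring and the aldehyde group stand on the same side of the new double bond, with the methyl group on the opposite side.

This reaction's class has a card, which rests on 30 reactions of our own computing; each is, as drawn, a four-electron ring opening of a 2H-oxete, and has a path that joins its two ends; all of them are computed here along the path that forms the new stereogenic double bond in the (Z) form, and have an aryl or hetaryl group as their varied group. The level is ωB97M-V/def2-TZVP//B3LYP-D3(BJ)/def2-SVP in the gas phase, the energies are electronic, and a barrier counts from the minimum at the reactant end of the path. From 26.4 kcal/mol to 31.3 kcal/mol run the middle eight tenths of the card's barriers; the median of all is 29.4 kcal/mol. With each member left out in turn, the median of the others misses its barrier by 1.8 kcal/mol on the mean and comes within two kcal/mol for 53% of them. Made without this reaction, the estimate is 29.5 kcal/mol. The barrier from the calculation itself is 27.1 kcal/mol. That lies inside the span of the card's middle eight tenths. The estimate came out 2.4 kcal/mol too high, a miss larger than the card's mean error of 1.8 kcal/mol. At the saddle point, O7-C6: between 2.04 Å and 2.08 Å in eight of ten of the card's reactions, 2.06 Å by the card's estimate, 2.06 Å in the calculation. As judged by how far its bonds have changed, the saddle point is central.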